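Notes to self on this step, starting from what the drawing shows. The first partner is `[H]/N=C(\N)[N@H+:7]([O-:3])[CH2:6]C`. N7 carries a formal positive charge and four substituents: one hydrogen, the oxide oxygen O3 with its formal negative charge, the methylene carbon C6 of an ethyl group, and the carbon of the amidine unit, which itself bears an imine nitrogen and an amino group. C6 has a methyl group on its other side. The second partner is dihydrogen, `[H][H]`.

The products are ethane, `C[CH3:6]`, and the hydroxylated guanidine `[H]/N=C(\N)[NH:7][OH:3]`. Reading the labels across the arrow gives four bonds to keep track of. C6-N7 breaks, so the ethyl group leaves nitrogen. Ha-Hb breaks. C6-Ha forms, which turns the ethyl group into ethane. O3-Hb forms, which turns the oxide into a hydroxyl group. The formal charges on N7 and O3 are gone in the product as drawn.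

Questions to carry along the path. Where do the four atom pairs stand at the reactant end of the stretch in which the bonds change? Where does the transition state lie on that stretch? Do the two new bonds to hydrogen change one after the other, or as a pair? How does the carbon-nitrogen cleavage sit relative to the oxygen-hydrogen bond? How high is the barrier?

Conventions, so that I can still read this in a year: unless something else is named, an energy here is an electronic energy at B3LYP-D3(BJ)/def2-SVP in the gas phase, and a barrier is counted from the complex of the two partners. Also, the charges are IAO charges and the bond orders are of Wiberg's kind, in the IAO basis.

Reactant end. Things to look at: how far Ha is from C6, how far Hb is from O3, and the state of the two bonds that are to go. In the calculation, 1% into the stretch of the path in which the bonds change, the electronic energy at B3LYP-D3(BJ)/def2-SVP in the gas phase stands at 15.4 kcal/mol above the complex of the two partners; C6-Ha is 2.91 Å long (bond order 0.01), O3-Hb is 2.00 Å long (0.05), C6-N7 is 1.74 Å long (0.78), Ha-Hb is 0.77 Å long (0.94).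

Next, the position of the top. On the computed path, the transition state lies at 72% of the stretch of the path in which the bonds change. The same four pairs are worth reading there, and the geometry at the saddle point is this: 72% into the stretch of the path in which the bonds change, the electronic energy at B3LYP-D3(BJ)/def2-SVP in the gas phase stands at 46.0 kcal/mol above the complex of the two partners; C6-Ha is 1.79 Å long (bond order 0.25), O3-Hb is 1.51 Å long (0.24), C6-N7 is 2.25 Å long (0.36), Ha-Hb is 0.86 Å long (0.68). On progress, judged by how far the bond changes have come, the transition state is early.

Now the barrier itself. The path's own level gives a barrier in electronic energy above the complex of the two partners at B3LYP-D3(BJ)/def2-SVP in the gas phase that comes to 46.0 kcal/mol. A single-point energy on the same geometries yields a barrier in electronic energy above the complex of the two partners at ωB97M-V/def2-TZVP//B3LYP-D3(BJ)/def2-SVP in the gas phase that comes to 56.3 kcal/mol.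

Then the sequence question. For the cleavage at nitrogen against the new bond at oxygen, along the path C6-N7 changes before O3-Hb. The halfway marks for these two: C6-N7 reaches half of its change at 63% of the stretch of the path in which the bonds change, and O3-Hb reaches half of its change at 83% of that stretch. As for the two new bonds to hydrogen, along the path C6-Ha and O3-Hb change together. On the overall shape, along the path the bonds change in one stage.

Product end. What to check here is whether ethane and the hydroxyl group are recognisable from the lengths, and what remains between C6 and N7 and between the two hydrogens. At the close of the stretch, 99% into the stretch of the path in which the bonds change, the electronic energy at B3LYP-D3(BJ)/def2-SVP in the gas phase stands at 4.9 kcal/mol above the complex of the two partners; C6-Ha is 1.21 Å long (bond order 0.90), O3-Hb is 1.03 Å long (0.79), C6-N7 is 2.32 Å long (0.03), Ha-Hb is 1.41 Å long (0.06).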